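`CCC[C:6]#[N+:5][S-:8].FC(F)(F)[C:3]#[CH:9]>>CCC[c:6]1[n:5][s:8][cH:9][c:3]1C(F)(F)F`

`Fc1ccccc1[C:6]#[N+:5][S-:8].FC(F)(F)[C:3]#[CH:9]>>Fc1ccccc1-[c:6]1[n:5][s:8][cH:9][c:3]1C(F)(F)F`

The two reactions drawn here belong to one class: read from left to right, each is a 1,3-dipolar cycloaddition of a nitrile sulfide to an alkyne.

Both reactions share one alkyne partner and one reacting core. The alkyne is a terminal one: C3 bears the trifluoromethyl group, and C9 bears a hydrogen. The nitrile sulfide is drawn as a linear chain of three atoms, with C6 triply bonded to N5, a formal positive charge on N5, and S8, with a formal negative charge, attached to N5. Two new bonds form, C6-C3 and S8-C9, and no bond is drawn as breaking. C6-N5 and C3-C9, each drawn triple in the reactants, stay on as bonds of the new ring. The one group that is changed sits on C6, an atom that gains a bond. In the propyl member, C6 carries a straight chain of three carbons, joined through its methylene end. In the 2-fluorophenyl member, C6 carries a benzene ring, joined through a ring carbon whose immediate neighbour in that ring bears the fluorine. Each product contains a five-membered ring, an isothiazole. Its ring runs C6, N5, S8, C9, C3 and back to C6. In both products the trifluoromethyl group stands on C3, C9 keeps its hydrogen, and the changed group stays on C6, directly bonded to C3.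

Gaps of 1.0 kcal/mol or less are left uncalled; a barrier means, for both members, the height above the separated molecules; no structure is optimised anew for either level: the geometries are those of B3LYP-D3(BJ)/def2-SVP; the numbers compared are electronic energies in the gas phase. The propyl member's barrier stands at 7.0 kcal/mol and the 2-fluorophenyl member's at 8.5 kcal/mol at M06-2X/def2-TZVP; the gap is 1.5 kcal/mol, and the lower barrier is the propyl member's. At ωB97M-V/def2-TZVP, the propyl member has a barrier of 5.7 kcal/mol and the 2-fluorophenyl member one of 6.3 kcal/mol; at 0.6 kcal/mol apart the two are too close to call. With the change of level the propyl member's barrier moves by -1.3 kcal/mol and the 2-fluorophenyl member's by -2.2 kcal/mol; the gap, the 2-fluorophenyl member's barrier less the propyl member's, goes from +1.5 kcal/mol to +0.6 kcal/mol: a move of 0.9 kcal/mol. With 363 pairs of 281 reactions of this class counted, barriers move by 1.9 kcal/mol in the median, gaps by 0.1 kcal/mol, each taken without its sign; in eight of ten pairs the gap moves by 0.4 kcal/mol at most; counted over the 131 pairs whose gap is called at M06-2X/def2-TZVP: the same order at ωB97M-V/def2-TZVP in 108, the other order in none, too close to call in 23; this pair is one of those counted. As for a further pair of this class, take the gap at M06-2X/def2-TZVP as the estimate of the gap at ωB97M-V/def2-TZVP, usually to within 0.4 kcal/mol; against a gap's 0.1 kcal/mol, a barrier's own median move is 1.9 kcal/mol: twice as much or more; these numbers are on the change of level alone, not on how true either level is. Here the gap moves by 0.9 kcal/mol, which is beyond the allowance of 0.4 kcal/mol; and the order that is called at M06-2X/def2-TZVP cannot be called at ωB97M-V/def2-TZVP.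

How often such an estimate holds was counted on some computed cases of the class; for further cases it may hold less often.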